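`[H]/N=[C:5](\C)[O:7][CH2:8][NH2:6]`

Two bonds break in this step, C5-O7 and C8-N6, and one bond, C5-N6, forms; C8-O7, drawn single in the reactant, rises to a double bond. The starting molecule `[H]/N=[C:5](\C)[O:7][CH2:8][NH2:6]` carries an aminomethyl group on the oxygen O7 of its imidate carbon C5. The amino nitrogen N6 is joined to C5 through the methylene carbon C8 and O7 only. In the products N6 stands on C5 directly, as `[H]/N=[C:5](\C)[NH2:6]`, and the C8 and O7 atoms leave as `[O:7]=[CH2:8]`. At the saddle point the reacting atoms C5, O7, C8 and N6 form a ring of four atoms.

The saddle point and the minima on both sides of it were optimised at B3LYP-D3(BJ)/def2-SVP in the gas phase; each of the other levels enters as a single point on those geometries. What this case can show is limited to one saddle point and three levels. How high is the barrier for such a four-atom exchange? And by how much does the number differ when another level is applied to the same structures?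

As a convention for the discussion, what follows is electronic energy at B3LYP-D3(BJ)/def2-SVP in the gas phase wherever nothing else is named, with each barrier counted from the minimum at the reactant end of the path.

The shifts are taken up ahead of the absolute values, one level after the other. For this amino transfer, going from B3LYP-D3(BJ)/def2-SVP to M06-2X/def2-TZVP//B3LYP-D3(BJ)/def2-SVP, in electronic energy in the gas phase, raises the barrier, counted from the minimum at the reactant end of the path, by 1.2 kcal/mol. For the remaining level, going from B3LYP-D3(BJ)/def2-SVP to ωB97M-V/def2-TZVP//B3LYP-D3(BJ)/def2-SVP, in electronic energy in the gas phase, moves the barrier, counted from the minimum at the reactant end of the path, by 0.5 kcal/mol, which counts as about the same.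

The barriers themselves come next, in the same order of levels. For the passage of N6 from C8 to C5, with the saddle point and the minima on both sides kept as optimised at B3LYP-D3(BJ)/def2-SVP, the barrier in electronic energy above the minimum at the reactant end of the path in the gas phase comes to 48.1 kcal/mol at B3LYP-D3(BJ)/def2-SVP, 49.3 kcal/mol at M06-2X/def2-TZVP and 47.5 kcal/mol at ωB97M-V/def2-TZVP.

The reaction energies belong to a separate question: where do the separated fragments, still held at the product end of the path, lie against the reactant? The geometry's own level yields a reaction energy in electronic energy between the minima at the two ends of the path at B3LYP-D3(BJ)/def2-SVP in the gas phase that comes to 3.1 kcal/mol. The same pair of minima shows a reaction energy in electronic energy between the minima at the two ends of the path at M06-2X/def2-TZVP//B3LYP-D3(BJ)/def2-SVP in the gas phase that comes to 6.3 kcal/mol. The third evaluation returns a reaction energy in electronic energy between the minima at the two ends of the path at ωB97M-V/def2-TZVP//B3LYP-D3(BJ)/def2-SVP in the gas phase that comes to 4.7 kcal/mol.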